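`COC(=O)C[N+:5](=[CH2:9])[O-:3].COC[C:8]#[CH:1]>>COC[C:8]1=[CH:1][CH2:9][N:5](CC(=O)OC)[O:3]1`

`C1CC1[N+:5](=[CH2:9])[O-:3].COC[C:8]#[CH:1]>>COC[C:8]1=[CH:1][CH2:9][N:5](C2CC2)[O:3]1`

One class holds both reactions shown: taken from left to right as drawn, either one is a 1,3-dipolar cycloaddition of a nitrone to an alkyne.

The alkyne is the same in the (methoxycarbonyl)methyl member and the cyclopropyl member: a terminal alkyne with a hydrogen on C1 and a methoxymethyl group on C8. On the left-hand side of each reaction it stands beside a nitrone, whose N5 has a double bond to the methylene carbon C9, a single bond to O3 and one substituent. N5 is drawn with a positive charge and O3 with a negative one. On the right-hand side there is one molecule, a five-membered ring running O3, N5, C9, C1, C8 and back to O3. Two bonds are new there: C9-C1 forms, joining the methylene carbon to the hydrogen-bearing alkyne carbon, and O3-C8 forms, joining the nitrone oxygen to the alkyne carbon with the methoxymethyl group. C9-N5 drops to a single bond. C1-C8, a triple bond on the left, is a double bond in the ring. Both formal charges are gone.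

The one group that changes is the substituent on N5. In the (methoxycarbonyl)methyl member it is bonded to N5 through its methylene carbon, with the ester beyond that carbon. In the cyclopropyl member it is bonded to N5 through a carbon of the three-membered ring. On both sides of each reaction this group stands directly on N5, an atom whose bonds change, and on the right-hand side it lies outside the new ring.

The four numbers rest on the structures optimised in the gas phase; for both members the reaction energy is taken between the separate, relaxed molecules of the two sides, right-hand side less left-hand side; reaction energies are ranked with their signs, the more negative being the lower, and not ranked at 1.0 kcal/mol or less apart; what is compared throughout is the electronic reaction energy at B3LYP-D3(BJ)/def2-SVP.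

In the gas phase, -56.3 kcal/mol is computed as the reaction energy of the (methoxycarbonyl)methyl member, -52.0 kcal/mol as that of the cyclopropyl member: the (methoxycarbonyl)methyl member is lower in reaction energy by 4.3 kcal/mol.

In a conductor-like polarizable continuum model of acetonitrile the (methoxycarbonyl)methyl member shows a reaction energy of -50.1 kcal/mol, the cyclopropyl member one of -47.2 kcal/mol, so that the (methoxycarbonyl)methyl member lies 2.9 kcal/mol lower.

The cyclopropyl member's reaction energy less the (methoxycarbonyl)methyl member's equals the energy of an exchange on paper, in which the cyclopropyl member's reaction runs forwards and the (methoxycarbonyl)methyl member's backwards.

The step from the gas phase to the conductor-like model of acetonitrile changes the reaction energy of the (methoxycarbonyl)methyl member by +6.2 kcal/mol and that of the cyclopropyl member by +4.8 kcal/mol; the difference between the two changes by 1.4 kcal/mol, from +4.3 kcal/mol to +2.9 kcal/mol.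

From 307 reactions of this class 301 pairs were formed and counted: 0.4 kcal/mol is the median size of a difference's change, 5.4 kcal/mol that of a reaction energy's shift; in eight pairs out of ten the change is 1.0 kcal/mol or less; 193 pairs can be ranked in the gas phase, and in the conductor-like model of acetonitrile the ranking is unchanged in 174, reversed in none and lost, as too close, in 19; this pair is part of that count.

In the case of one more pair from this class, carry the difference in the gas phase over unchanged; eight times out of ten the difference in the conductor-like model of acetonitrile lies within 1.0 kcal/mol of that; in 174 of the 193 ranked pairs the lower member stays the same; for a single reaction energy the median shift is 5.4 kcal/mol, two times the difference's 0.4 kcal/mol or more; the 1.0 kcal/mol reflects how the differences scatter, not how accurate the continuum model is.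

Carried over unchanged, this pair's difference would be off by 1.4 kcal/mol, outside the 1.0 kcal/mol allowed; in the gas phase as in the conductor-like model of acetonitrile, the lower reaction energy belongs to the (methoxycarbonyl)methyl member.

How often such an estimate holds was counted on some computed cases of the class; for further cases it may hold less often.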